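`C=C[C@@H:9]([O:5][CH:6]=[CH2:8])[CH:1]=[CH2:7]`

I start with the bonds. C8-C7 forms. O5-C9 breaks. Around them the double bonds move: C6-O5 rises to a double bond, and C9-C1 rises to a double bond. C8-C6 drops to a single bond, and C1-C7 drops to a single bond. Six bonds change, all in one step.

I write the reactant as `C=C[C@@H:9]([O:5][CH:6]=[CH2:8])[CH:1]=[CH2:7]`. C9 carries the oxygen O5, the reacting vinyl group made of C1 and C7, and one further vinyl group that keeps its own double bond. O5 carries the other vinyl group, C6 and C8. The product is `C=C/[CH:9]=[CH:1]/[CH2:7][CH2:8][CH:6]=[O:5]`. Now O5 belongs to an aldehyde at C6, and the new double bond C9-C1 stands next to the untouched vinyl group.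

At the saddle point the reacting atoms form a ring of six atoms: C9, O5, C6, C8, C7, C1. Its shape is a boat. I note that and move on.

Now I need an energy, and I fix the convention once: unless something else is named, an energy here is an electronic energy at B3LYP-D3(BJ)/def2-SVP in the gas phase, and a barrier is counted from the reactant at its lowest located minimum.

How high is the climb at the level that found the geometries? The calculation gives a barrier of 25.6 kcal/mol in electronic energy above the reactant at its lowest located minimum at B3LYP-D3(BJ)/def2-SVP in the gas phase.

What do the other levels give for the same saddle point and the same minima? How much does the number move from one to the next? I go functional by functional. As the calculation has it, on the geometries optimised at B3LYP-D3(BJ)/def2-SVP, the saddle point's and those of the minima on both sides, the barrier in electronic energy above the reactant at its lowest located minimum in the gas phase comes to 26.8 kcal/mol at B3LYP/def2-SVP, 23.4 kcal/mol at B3LYP-D3(BJ)/def2-TZVP, 37.1 kcal/mol at M06-2X/def2-SVP, 29.7 kcal/mol at PBE0-D3(BJ)/def2-SVP, 34.4 kcal/mol at ωB97X-D/def2-SVP and 25.6 kcal/mol at B3LYP-D3(BJ)/def2-SVP.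

Next, where does the step end up? The calculation gives a reaction energy of -23.9 kcal/mol in electronic energy between the separate, relaxed molecules of the two sides at B3LYP-D3(BJ)/def2-SVP in the gas phase. With the triple-zeta basis set it gives a reaction energy of -23.7 kcal/mol in electronic energy between the separate, relaxed molecules of the two sides at B3LYP-D3(BJ)/def2-TZVP//B3LYP-D3(BJ)/def2-SVP in the gas phase.

Now the shifts. I take the dispersion term by itself: at B3LYP-D3(BJ)/def2-SVP, in electronic energy, the D3(BJ) dispersion term lowers the barrier, counted from the reactant at its lowest located minimum, by 1.2 kcal/mol. Then the basis set: going from B3LYP-D3(BJ)/def2-SVP to B3LYP-D3(BJ)/def2-TZVP//B3LYP-D3(BJ)/def2-SVP, in electronic energy in the gas phase, lowers the barrier, counted from the reactant at its lowest located minimum, by 2.2 kcal/mol. Then the next functional: going from B3LYP-D3(BJ)/def2-SVP to M06-2X/def2-SVP//B3LYP-D3(BJ)/def2-SVP, in electronic energy in the gas phase, raises the barrier, counted from the reactant at its lowest located minimum, by 11.4 kcal/mol. One further functional: going from B3LYP-D3(BJ)/def2-SVP to PBE0-D3(BJ)/def2-SVP//B3LYP-D3(BJ)/def2-SVP, in electronic energy in the gas phase, raises the barrier, counted from the reactant at its lowest located minimum, by 4.1 kcal/mol. And the remaining one: going from B3LYP-D3(BJ)/def2-SVP to ωB97X-D/def2-SVP//B3LYP-D3(BJ)/def2-SVP, in electronic energy in the gas phase, raises the barrier, counted from the reactant at its lowest located minimum, by 8.8 kcal/mol.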